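Which bonds have to be made and broken in `[CH2:2]=[O+:6][O-:8].C1CC1[CH:1]=[CH2:3]>>C1CC1[C@H:1]1[O:8][O:6][CH2:2][CH2:3]1`?

The step drawn here, read from left to right, is a 1,3-dipolar cycloaddition of a carbonyl oxide to an alkene.

Two bonds form: C2-C3 joins the carbon of the dipole to the methylene end of the alkene, and O8-C1 joins the terminal oxygen of the dipole to the other alkene carbon. C2-O6 drops to a single bond. C3-C1 drops to a single bond.

What stands on each side? On the left is the carbonyl oxide, the chain C2, O6, O8, with a formal positive charge on O6 and a formal negative charge on O8. Beside it is the alkene, a vinyl group on a cyclopropane ring. On the right is one neutral molecule, a five-membered ring of three carbons and two neighbouring oxygens.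

What sits at the reacting carbons? C2 and C3 each carry two hydrogens. C1 carries one hydrogen and the cyclopropyl group, and in the product it is a stereocentre, drawn with one configuration.

Each reaction energy is taken between the separate, relaxed molecules of the two sides; one set of geometries, optimised at B3LYP-D3(BJ)/def2-SVP, serves both levels; all energies are electronic energies in the gas phase.

This step's reaction energy reads -64.5 kcal/mol at B3LYP/def2-SVP and -69.2 kcal/mol at B3LYP-D3(BJ)/def2-SVP, a shift of -4.7 kcal/mol.

Within the class, over 241 counted steps, the median shift is -5.2 kcal/mol, with eight of ten between -6.5 kcal/mol and -4.5 kcal/mol; this step is among those counted and lies inside that span.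

For a further step in this class, take 5.2 kcal/mol off the value at B3LYP/def2-SVP, and the result estimates that step's reaction energy at B3LYP-D3(BJ)/def2-SVP, give or take 1.3 kcal/mol, that span's farthest reach from its median; that margin is on the change of level alone.

On this step: -64.5 kcal/mol less 5.2 kcal/mol gives -69.7 kcal/mol; the calculation at B3LYP-D3(BJ)/def2-SVP has -69.2 kcal/mol; the two values lie 0.5 kcal/mol apart, inside the margin.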